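Read only what the drawing shows: `N#Cc1ccc([N:6]=[N+:5]=[N-:1])cc1.N#C[C:2]#[C:7]C#N>>N#Cc1ccc(-[n:6]2[n:5][n:1][c:7](C#N)[c:2]2C#N)cc1`. On the first molecule, N6 carries a benzene ring with a cyano group at the para position, N1 is the terminal nitrogen and bears no group at all, and N5 stands between them. On the second molecule, C2 and C7 are the two alkyne carbons and each bears one cyano group, so the two ends of the triple bond carry the same substituent. Two bonds form, N6-C2 and N1-C7. The product holds a five-membered ring of three nitrogens and two carbons, with the aryl ring on one nitrogen and a cyano group on each carbon. The step drawn here, read from left to right, is a 1,3-dipolar cycloaddition of an azide to an alkyne.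

Nothing in the drawing tells what this step costs. How high is the barrier? Does that number stay the same from level to level? How large is the reaction energy, and how much does it differ between levels?

A sceptic asks next where the structures behind any such number come from. The saddle point and the minima on both sides were optimised at B3LYP-D3(BJ)/def2-SVP in the gas phase, and every other level here is a single point on those geometries. One convention needs stating: unless something else is named, an energy here is an electronic energy at B3LYP-D3(BJ)/def2-SVP in the gas phase and a barrier is counted from the separated molecules.

What becomes of the barrier when the basis set alone is changed? In electronic energy in the gas phase, the change from B3LYP-D3(BJ)/def2-SVP to B3LYP-D3(BJ)/6-31G(d)//B3LYP-D3(BJ)/def2-SVP lowers the barrier, counted from the separated molecules, by 1.5 kcal/mol. Now change functional and basis set at once: in electronic energy in the gas phase, the change from B3LYP-D3(BJ)/def2-SVP to M06-2X/6-311+G(d,p)//B3LYP-D3(BJ)/def2-SVP raises the barrier, counted from the separated molecules, by 4.3 kcal/mol. What of that same functional with another basis set? In electronic energy in the gas phase, the change from B3LYP-D3(BJ)/def2-SVP to M06-2X/def2-TZVP//B3LYP-D3(BJ)/def2-SVP raises the barrier, counted from the separated molecules, by 6.6 kcal/mol. Two levels remain. For the first of them, in electronic energy in the gas phase, the change from B3LYP-D3(BJ)/def2-SVP to PBE0-D3(BJ)/def2-TZVP//B3LYP-D3(BJ)/def2-SVP raises the barrier, counted from the separated molecules, by 1.6 kcal/mol. For the second, in electronic energy in the gas phase, the change from B3LYP-D3(BJ)/def2-SVP to ωB97X-D/def2-TZVP//B3LYP-D3(BJ)/def2-SVP raises the barrier, counted from the separated molecules, by 6.4 kcal/mol.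

Those shifts are differences, and a difference hides the value it starts from. What, then, are the barriers themselves? On the geometries optimised at B3LYP-D3(BJ)/def2-SVP, the saddle point's and those of the minima on both sides, the barrier in electronic energy above the separated molecules in the gas phase comes to 14.3 kcal/mol at B3LYP-D3(BJ)/def2-SVP, 12.8 kcal/mol at B3LYP-D3(BJ)/6-31G(d), 18.6 kcal/mol at M06-2X/6-311+G(d,p), 20.9 kcal/mol at M06-2X/def2-TZVP, 15.9 kcal/mol at PBE0-D3(BJ)/def2-TZVP and 20.7 kcal/mol at ωB97X-D/def2-TZVP.

The barrier covers one part of the path, and the two ends of the drawing are still open. How much energy separates them? The calculation gives a reaction energy that comes to -62.6 kcal/mol in electronic energy between the separate, relaxed molecules of the two sides at B3LYP-D3(BJ)/def2-SVP in the gas phase. Changing the basis set alone gives a reaction energy that comes to -64.5 kcal/mol in electronic energy between the separate, relaxed molecules of the two sides at B3LYP-D3(BJ)/6-31G(d)//B3LYP-D3(BJ)/def2-SVP in the gas phase. Next in the same order stands a reaction energy that comes to -66.0 kcal/mol in electronic energy between the separate, relaxed molecules of the two sides at M06-2X/6-311+G(d,p)//B3LYP-D3(BJ)/def2-SVP in the gas phase. Its companion with the other basis set brings a reaction energy that comes to -63.5 kcal/mol in electronic energy between the separate, relaxed molecules of the two sides at M06-2X/def2-TZVP//B3LYP-D3(BJ)/def2-SVP in the gas phase. Then comes a reaction energy that comes to -67.8 kcal/mol in electronic energy between the separate, relaxed molecules of the two sides at PBE0-D3(BJ)/def2-TZVP//B3LYP-D3(BJ)/def2-SVP in the gas phase. The remaining level brings a reaction energy that comes to -65.5 kcal/mol in electronic energy between the separate, relaxed molecules of the two sides at ωB97X-D/def2-TZVP//B3LYP-D3(BJ)/def2-SVP in the gas phase.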